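`Clc1ccc([N:5]=[N+:7]=[N-:8])cc1.C/[CH:6]=[CH:1]\CC#N`

Two new bonds have to be made here, N5-C1 and N8-C6, and you can read them off the reaction as drawn: `Clc1ccc([N:5]=[N+:7]=[N-:8])cc1.C/[CH:6]=[CH:1]\CC#N>>C[C@H:6]1[N:8]=[N:7][N:5](c2ccc(Cl)cc2)[C@H:1]1CC#N`. As drawn, from left to right, this step is a 1,3-dipolar cycloaddition of an azide to an alkene. On the breaking side, no atom leaves either molecule: C1-C6 drops to a single bond, and N5-N7 drops to a single bond.

Go through the drawing atom by atom with me. What does the left side hold? One molecule carries a chain of three nitrogens, N5, N7 and N8. N5 bears the chlorophenyl ring, N7 carries the formal positive charge, and N8, the terminal atom, carries the formal negative charge. The other molecule has its double bond between C1 and C6; C6 bears the methyl group, and C1 bears the cyanomethyl group.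

And the right side? N5 is now joined to C1, and N8 is joined to C6. The product as drawn holds a ring of five atoms, three nitrogens and two carbons. The chlorophenyl ring stays on N5, the methyl group on C6 and the cyanomethyl group on C1.

All of that you can see from the structures alone. What is open is the path itself, and we will walk it from the reactant end to the product end. You need two conventions for the walk. Here energies are given in electronic energy at B3LYP-D3(BJ)/def2-SVP in the gas phase and a barrier is counted from the complex of the two partners, unless something else is named. Also, the bond orders are of Wiberg's kind, in the IAO basis.

Where does the transition state lie? 43% of the stretch of the path in which the bonds change lies before the transition state. Look at N5 and C1, and at N8 and C6, right there: the point at 43% of the stretch of the path in which the bonds change has an electronic energy at B3LYP-D3(BJ)/def2-SVP in the gas phase of 19.2 kcal/mol above the complex of the two partners, with 2.18 Å for N5-C1 (bond order 0.31), 2.08 Å for N8-C6 (0.39).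

How high is the barrier? The calculation gives a barrier of 19.2 kcal/mol in electronic energy above the complex of the two partners at B3LYP-D3(BJ)/def2-SVP in the gas phase. Beside it stands a barrier of 24.2 kcal/mol in electronic energy above the complex of the two partners at ωB97M-V/def2-TZVP//B3LYP-D3(BJ)/def2-SVP in the gas phase.

Is this transition state early or late? Early or late is judged here by the bond orders: on average the two forming bonds have come 36% of their way at the transition state (early under 40%, late over 60%), which makes it early; the place on the way, in per cent of the stretch, is a second measure. The path has a single stage.

Keep your eye on N5-C1 and N8-C6 and move on along the stretch. The point at 100% of the stretch of the path in which the bonds change has an electronic energy at B3LYP-D3(BJ)/def2-SVP in the gas phase of 11.4 kcal/mol below the complex of the two partners, with 1.61 Å for N5-C1 (bond order 0.89), 1.52 Å for N8-C6 (0.96). Note that at 100% of that stretch the path is not yet at its end: the energy there lies 9.7 kcal/mol above the minimum at the product end of the path. The step comes out with a -21.1 kcal/mol reaction energy in electronic energy between the minima at the two ends of the path at B3LYP-D3(BJ)/def2-SVP in the gas phase.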